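`NC(=O)[CH2:5]/[CH:9]=[CH:1]\[CH:7]=[CH2:2]`

Let us begin with the bonds. H5-C5 breaks and H5-C2 forms: one hydrogen leaves the carbon beside the amide group and arrives at the terminal methylene carbon at the other end of the chain. You can read the rest off the whole step, `NC(=O)[CH2:5]/[CH:9]=[CH:1]\[CH:7]=[CH2:2]>>NC(=O)/[CH:5]=[CH:9]/[CH:1]=[CH:7]\[CH3:2]`. C5-C9 rises to a double bond and C9-C1 drops to a single bond. C1-C7 rises to a double bond and C7-C2 drops to a single bond. What does that leave you with? The reactant `[CH2:2]=[CH:7]/[CH:1]=[CH:9]\[CH2:5]C(N)=O` has its two double bonds separated from the amide carbon by the saturated carbon C5. The product `[CH3:2]/[CH:7]=[CH:1]\[CH:9]=[CH:5]\C(N)=O` has a methyl group at C2, and its diene now stands directly next to the amide carbon.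

The saddle point of this hydrogen shift has the amide carbonyl group s-trans to the forming C5-C9 double bond. It was optimised, like the minima on both sides, at B3LYP-D3(BJ)/def2-SVP in the gas phase. The other levels are single points on those geometries.

Now the questions for you. How high is the barrier of this hydrogen shift? And how far does that number depend on the level that is named with it? Before any energy you need the convention: unless something else is named, an energy here is an electronic energy at B3LYP-D3(BJ)/def2-SVP in the gas phase, and a barrier is counted from the reactant at its lowest located minimum.

Take the shift before the barriers themselves. What does the change of level do to the height? In the calculation, set against B3LYP-D3(BJ)/def2-SVP, PBE0-D3(BJ)/def2-TZVP//B3LYP-D3(BJ)/def2-SVP moves the barrier, counted from the reactant at its lowest located minimum, by 0.7 kcal/mol, which counts as about the same, both in electronic energy in the gas phase.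

And the heights, level by level? For this one saddle point, on the geometries optimised at B3LYP-D3(BJ)/def2-SVP, the saddle point's and those of the minima on both sides, the barrier in electronic energy above the reactant at its lowest located minimum in the gas phase comes to 33.6 kcal/mol at B3LYP-D3(BJ)/def2-SVP, 34.6 kcal/mol at B3LYP-D3(BJ)/6-31G(d) and 33.0 kcal/mol at PBE0-D3(BJ)/def2-TZVP.

One question is still open: where does the product lie relative to the reactant? At the geometry's own level the computed answer is a -5.1 kcal/mol reaction energy in electronic energy between the separate, relaxed molecules of the two sides at B3LYP-D3(BJ)/def2-SVP in the gas phase. With the second basis set you find a -5.5 kcal/mol reaction energy in electronic energy between the separate, relaxed molecules of the two sides at B3LYP-D3(BJ)/6-31G(d)//B3LYP-D3(BJ)/def2-SVP in the gas phase. The third level returns a -4.4 kcal/mol reaction energy in electronic energy between the separate, relaxed molecules of the two sides at PBE0-D3(BJ)/def2-TZVP//B3LYP-D3(BJ)/def2-SVP in the gas phase.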